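You begin with the ring of atoms in which the bonds change: five reacting atoms at the saddle point of this reaction, `COC(=O)[C:6](C#N)=[N+:9]=[N-:3].C[C:7]#[C:8]C#N>>COC(=O)[C@@:6]1(C#N)[N:9]=[N:3][C:8](C#N)=[C:7]1C`. As drawn, from left to right, this step is a 1,3-dipolar cycloaddition of a diazo compound to an alkyne.

What are the two molecules? The diazo compound is `COC(=O)[C:6](C#N)=[N+:9]=[N-:3]`. Its carbon C6 carries a methyl ester group and a cyano group, and a double bond joins it to N9. N9 bears the formal plus charge and is double-bonded to the terminal atom N3, which bears the formal minus charge. You read a chain of three atoms, C6, N9 and N3, with a carbon at one end and a nitrogen at the other. The alkyne is `C[C:7]#[C:8]C#N`. Its reacting triple bond joins C7 and C8; C7 carries a methyl group, and C8 carries a cyano group.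

Which atoms meet? Read the labels across the arrow. The carbon end of the chain, C6, pairs with the methyl-bearing carbon C7, and the nitrogen end, N3, pairs with the cyano-bearing carbon C8. Two bonds form: C6-C7 is a new bond, and N3-C8 is a new bond. C6-N9 drops to a single bond, and C7-C8 drops to a double bond.

What is new in `COC(=O)[C@@:6]1(C#N)[N:9]=[N:3][C:8](C#N)=[C:7]1C`? A ring of five atoms closes through those two new bonds, and the formal charges are gone. C6 now bears four single bonds, to N9, C7, the ester group and the cyano group, and it is a stereocentre as drawn.

Both barriers count from the separated molecules, at B3LYP-D3(BJ)/def2-SVP in the gas phase, with geometries and harmonic frequencies of that level; in this class two molecules meet at the saddle point. Vibrations keep half a quantum each even at absolute zero: the zero-point energy; its change on the way to the saddle point goes into the barrier. 18.0 kcal/mol in electronic energy, 18.7 kcal/mol with zero-point energy: a correction of +0.7 kcal/mol. 227 reactions counted for the class: a median correction of +0.8 kcal/mol, four in five between +0.5 kcal/mol and +1.2 kcal/mol. What to try on a further reaction of the class: add 0.8 kcal/mol, allow a margin of 0.4 kcal/mol; at least four cases in five stayed inside that. For this reaction the sum is 18.8 kcal/mol, the computed barrier 18.7 kcal/mol: a gap of 0.1 kcal/mol, inside the margin.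

How often such an estimate holds was counted on some computed cases of the class; for further cases it may hold less often.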